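In `C/[CH:9]=[CH:1]/[CH2:2][CH2:7]/[CH:3]=[CH:4]/F` a methyl group sits on C9 and a fluorine atom on C4, the two outer carbons of the reacting chain. C9 is double-bonded to C1, and C4 is double-bonded to C3. Both double bonds are drawn trans. C1 and C3 each carry one hydrogen atom and stand next to the methylene carbons C2 and C7, and these two methylene carbons are joined by the single bond at the centre of the chain. Six carbons therefore take part: C9, C1, C2, C7, C3 and C4.

The reaction `C/[CH:9]=[CH:1]/[CH2:2][CH2:7]/[CH:3]=[CH:4]/F>>C[C@H:9]([CH:1]=[CH2:2])[C@H:4](F)[CH:3]=[CH2:7]` is a Cope rearrangement, in which C9-C4 forms and C2-C7 breaks. In the same step C1-C2 rises to a double bond and C7-C3 rises to a double bond, while C9-C1 drops to a single bond and C3-C4 drops to a single bond. The two rival paths change exactly these bonds, and they go by the names chair and boat. In both, the reacting atoms form a ring of six atoms at the transition state. The chair path leads to `[CH2:2]=[CH:1][C@@H:9](C)[C@H:4](F)[CH:3]=[CH2:7]` and the boat path to `[CH2:7]=[CH:3][C@@H:4](F)[C@@H:9](C)[CH:1]=[CH2:2]`. These two products are stereoisomers that differ in the relative configuration of C9 and C4.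

From the structures alone one would expect the difference between the two ring shapes to decide the comparison. The forecaster pictured the two allyl fragments staggered in the chair and eclipsed in the boat. The forecaster reasoned that the boat would suffer from eclipsing along the two central bonds. The forecaster reasoned that a repulsive interaction between the inner carbons C1 and C3 would burden the boat as well. The forecaster assumed that the methyl group and the fluorine could reach pseudoequatorial positions in the chair. The forecaster judged that such small groups on the termini would leave this picture largely unchanged. The forecaster expected that the chair path would have the lower barrier, and it guessed that the gap would be the intrinsic chair-boat difference of this class.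

Barriers are counted from the reactant at its lowest located minimum; unless something else is named they are given in electronic energy, in the gas phase, at ωB97M-V/def2-TZVP//B3LYP-D3(BJ)/def2-SVP. The blind forecast that the chair path would have the lower barrier holds: the barrier in electronic energy above the reactant at its lowest located minimum at ωB97M-V/def2-TZVP//B3LYP-D3(BJ)/def2-SVP in the gas phase on the boat path, 48.5 kcal/mol, is higher than that on the chair path, 39.4 kcal/mol. For the separation of the two barriers, the blind forecast of 6.0 kcal/mol for the gap by which the chair path would lie below the other, both barriers taken in electronic energy above the reactant at its lowest located minimum at ωB97M-V/def2-TZVP//B3LYP-D3(BJ)/def2-SVP in the gas phase, came out 3.1 kcal/mol too small.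

Between the end points of the two paths, the reaction energy in electronic energy between the separate, relaxed molecules of the two sides at ωB97M-V/def2-TZVP//B3LYP-D3(BJ)/def2-SVP in the gas phase on the chair path, 0.0 kcal/mol, and that on the boat path, 0.2 kcal/mol, are about the same. The chair path is favoured over the boat path, of the paths computed, and the barrier in electronic energy above the reactant at its lowest located minimum at ωB97M-V/def2-TZVP//B3LYP-D3(BJ)/def2-SVP in the gas phase of the boat path lies 9.1 kcal/mol above that of the chair path.

Attention now moves to the saddle points themselves. By bond order is meant the Wiberg bond order in the IAO basis, by charge the IAO charge, at B3LYP-D3(BJ)/def2-SVP. Along the reaction coordinate, the transition state is central in both paths. The bond between the two substituted termini comes up for comparison next. Here the share of its change in bond order that C9-C4 has made at the boat transition state, 38%, is smaller than that at the chair transition state, 48%. The central bond is the other one to follow through the two ring shapes. For this bond, the share of its change in bond order that C2-C7 has made at the chair transition state, 56%, is smaller than that at the boat transition state, 64%. Within the boat transition state, C2-C7 is further along than C9-C4 at the boat transition state. The four atoms at the ends of these two bonds remain to be checked for charge. On that question, the two paths are about the same in the charge on C9, the charge on C2, the charge on C7 and the charge on C4, all at the transition state. Read at the geometry's own level, the barrier in electronic energy above the reactant at its lowest located minimum at B3LYP-D3(BJ)/def2-SVP in the gas phase on the boat path, 40.7 kcal/mol, is higher than that on the chair path, 33.6 kcal/mol.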